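`[F:1][C:8][F:2].O=C(C(F)(F)F)[C:4]#[C:5]c1ccccc1`

Groups first: two fluorines, F1 and F2, sit on C8; a phenyl ring sits on C5; C4 bears a carbonyl carbon, and that carbon also bears a trifluoromethyl group. The reaction as drawn is `[F:1][C:8][F:2].O=C(C(F)(F)F)[C:4]#[C:5]c1ccccc1>>O=C(C(F)(F)F)[C:4]1=[C:5](c2ccccc2)[C@:8]1([F:1])[F:2]`. As drawn, from left to right, this step is an addition of a singlet carbene to an alkyne (a cyclopropene forms). The smaller molecule is difluorocarbene: C8 has two bonds, no hydrogen and no formal charge. The larger one is a ketone with the alkyne on one side of its carbonyl, and C4 and C5 are the two alkyne carbons. Neither alkyne carbon carries a hydrogen, and the two ends of the alkyne are unlike. Two bonds form, C8-C4 and C8-C5, and both of them end on the one carbon of the carbene. In the same step, C4-C5 is drawn triple on the left and double on the right. Counting neighbours, C4 and C5 each have two in the alkyne and three in the product, and C8 has two in the carbene and four in the product. The product has a three-membered ring, all carbon, with one double bond inside it. C8 is the one ring carbon outside that double bond, and it holds both fluorines. Barriers are told in electronic energy, at B3LYP-D3(BJ)/def2-SVP; the geometries are those optimised in the gas phase, and a solvent model enters by single-point energies on them; the zero of every barrier is the separated molecules. This step has a barrier of 4.5 kcal/mol in the gas phase and one of 5.6 kcal/mol in a conductor-like polarizable continuum model of toluene; that makes a shift of +1.1 kcal/mol. Across the 101 steps counted in this class, eight of ten shifts lie from +0.5 kcal/mol to +1.0 kcal/mol, around a median of +0.7 kcal/mol; this step belongs to those counted and lies above that span. Turning to a further step of this class, add 0.7 kcal/mol to the value in the gas phase, and the result estimates that step's barrier in the conductor-like model of toluene; that estimate has a margin of 0.3 kcal/mol, the farthest that the span runs from its median; what the margin covers is the shift's spread among the counted steps, not a model's error. This step's barrier by the rule is 4.5 kcal/mol plus 0.7 kcal/mol, which is 5.2 kcal/mol; computed in the conductor-like model of toluene, the barrier is 5.6 kcal/mol, a distance of 0.4 kcal/mol, outside the margin; with nothing added the gap would be 1.1 kcal/mol.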